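Notes for later, on one ring closure with two ways to go. Start with what the two paths share: the same pair of molecules, `C/[N+:3]([CH2-:10])=[CH:6]/[C:1](C)=O` and `COC(=O)OC[C:8]#[CH:4]`. Read the nitrogen molecule along its chain: the methylene end C10 carries the negative formal charge, N3 carries the positive one and a methyl group, and N3 is double-bonded to C6. C6 has one hydrogen and the acetyl group, attached through C1. In the alkyne, C8 and C4 are joined by a triple bond. C4 is the terminal carbon with its hydrogen; C8 carries a methylene group that leads on to the methyl carbonate.

Also shared: C6 and C10 are the two ends that bond to the alkyne, and two bonds form on each path. The triple bond C8-C4 ends up as the double bond of the ring, and the double bond N3-C6 drops to a single bond. N3 stays between C6 and C10, and the acetyl group stays on C6. Either way the product is a five-membered ring with one nitrogen in it.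

The fork is the pairing of the ends. The substituted carbon at unsubstituted carbon path is `C/[N+:3]([CH2-:10])=[CH:6]/[C:1](C)=O.COC(=O)OC[C:8]#[CH:4]>>COC(=O)OC[C:8]1=[CH:4][C@@H:6]([C:1](C)=O)[N:3](C)[CH2:10]1`. On it C6-C4 forms and C10-C8 forms. In the ring of `COC(=O)OC[C:8]1=[CH:4][C@@H:6]([C:1](C)=O)[N:3](C)[CH2:10]1`, C8 with its side chain is bonded to C10, and C4 is bonded to C6. The substituted carbon at substituted carbon path is `C/[N+:3]([CH2-:10])=[CH:6]/[C:1](C)=[O:7].COC(=O)OC[C:8]#[CH:4]>>COC(=O)OC[C:8]1=[CH:4][CH2:10][N:3](C)[C@@H:6]1[C:1](C)=[O:7]`. On it C6-C8 forms and C10-C4 forms. In the ring of `COC(=O)OC[C:8]1=[CH:4][CH2:10][N:3](C)[C@@H:6]1[C:1](C)=[O:7]`, C8 with its side chain is bonded to C6, and C4 is bonded to C10.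

Open questions. How far have the new bonds come at each transition state? Does one bond of a pair run ahead of its partner? How high is each barrier from the shared starting pair, and how wide is the gap? Does the energy of the whole step differ between the two rings?

Both transition states have the s-cis shape: the oxygen of the non-reacting carbonyl group on C6 lies on the same side of its bond to C6 as the double bond from C6 to N3.

Now the new bonds. By bond order is meant the Wiberg bond order in the IAO basis, at B3LYP-D3(BJ)/def2-SVP. Take the pairing through C4 and C10-C8: C6-C4 has covered 22% of the way to its product bond order at the transition state of the substituted carbon at unsubstituted carbon path, and C10-C8 has covered 23% of the way to its product bond order. Now the other pairing: C6-C8 has covered 18% of the way to its product bond order at the transition state of the substituted carbon at substituted carbon path, and C10-C4 has covered 29% of the way to its product bond order.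

On to the heights. Unless something else is named, barriers are counted from the separated molecules and given in electronic energy, in the gas phase, at ωB97M-V/def2-TZVP//B3LYP-D3(BJ)/def2-SVP. Each path has its barrier: the barrier in electronic energy above the separated molecules at ωB97M-V/def2-TZVP//B3LYP-D3(BJ)/def2-SVP in the gas phase on the substituted carbon at substituted carbon path, 3.3 kcal/mol, and that on the substituted carbon at unsubstituted carbon path, 2.9 kcal/mol, are about the same. Put as a gap, the barrier in electronic energy above the separated molecules at ωB97M-V/def2-TZVP//B3LYP-D3(BJ)/def2-SVP in the gas phase of the substituted carbon at unsubstituted carbon path and that of the substituted carbon at substituted carbon path lie 0.4 kcal/mol apart, which counts as about the same. For the verdict, the substituted carbon at unsubstituted carbon path and the substituted carbon at substituted carbon path lie too close to name a winner.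

Then the transition states side by side. How far have the bonds come on average? The mean share of their change in bond order that the two forming bonds have made at the transition state of the substituted carbon at substituted carbon path, 23%, and that at the transition state of the substituted carbon at unsubstituted carbon path, 23%, are about the same. Where on the path do the two saddle points stand? The transition state is early in both paths. And the balance inside each pair of new bonds? The synchronicity at the transition state of the substituted carbon at substituted carbon path, 0.77, is smaller than that at the transition state of the substituted carbon at unsubstituted carbon path, 0.97. Within the pairing through C4, C10-C8 and C6-C4 are about equally far along at the transition state of the substituted carbon at unsubstituted carbon path.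

Now the whole step, from the starting pair to each ring: the reaction energy in electronic energy between the separate, relaxed molecules of the two sides at ωB97M-V/def2-TZVP//B3LYP-D3(BJ)/def2-SVP in the gas phase on the substituted carbon at substituted carbon path, -74.7 kcal/mol, and that on the substituted carbon at unsubstituted carbon path, -74.0 kcal/mol, are about the same.

The geometry level has its own pair of barriers: the barrier in electronic energy above the separated molecules at B3LYP-D3(BJ)/def2-SVP in the gas phase on the substituted carbon at substituted carbon path, -0.5 kcal/mol, and that on the substituted carbon at unsubstituted carbon path, -1.2 kcal/mol, are about the same.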